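No bond has to be broken outright in `COC[C:5]#[N+:7][CH-:4]/[C:1](C(F)(F)F)=[N:3]/C>>COC[c:5]1[n:3](C)[c:1](C(F)(F)F)[cH:4][n:7]1`, and the one bond to be made is C5-N3. As drawn, from left to right, this step is a ring closure of a C-imidoyl nitrile ylide to an imidazole. The reactant `C/[N:3]=[C:1](/[CH-:4][N+:7]#[C:5]COC)C(F)(F)F` is an open chain with two formal charges: N7 carries the positive one, and C4, which bears one hydrogen, carries the negative one. C5 is triply bonded to N7 and carries the methoxymethyl group. C1 carries the trifluoromethyl group and is doubly bonded to N3, and N3 carries a methyl group. The atoms C5, N7, C4, C1 and N3 form a chain of five, and the new bond joins its two ends. C1-N3 drops to a single bond, and C4-C1 rises to a double bond. C5-N7, drawn triple in the open chain, becomes a bond of the ring. The product `COC[c:5]1[n:7][cH:4][c:1](C(F)(F)F)[n:3]1C` is an uncharged imidazole, a five-membered ring in which C5 stands between the two nitrogen atoms and N7 bears no substituent. The barriers told here are electronic energies, all at B3LYP-D3(BJ)/def2-SVP; a barrier is counted from the reactant at its lowest located minimum; every structure stays as optimised in the gas phase; a solvent model changes the energy alone. From the gas phase to a conductor-like polarizable continuum model of toluene this step's barrier goes from 2.2 kcal/mol to 2.5 kcal/mol, and the shift is +0.3 kcal/mol. Looking at all 64 counted steps of this class, this change of medium moves the barrier by +0.5 kcal/mol in the median; +0.2 kcal/mol to +0.8 kcal/mol covers eight of ten steps; this step belongs to those counted and lies within that span. Where a further step of this class comes in, the barrier in the conductor-like model of toluene is estimated as the one in the gas phase plus 0.5 kcal/mol, plus or minus 0.3 kcal/mol (so far does the span reach from its median); what the margin covers is the shift's spread among the counted steps, not a model's error; more than half of the median shift is margin here (0.3 kcal/mol of 0.5 kcal/mol): the direction carries to a further step, the size much less so. On the present step 2.2 kcal/mol plus 0.5 kcal/mol comes out at 2.7 kcal/mol, while the conductor-like model of toluene gives 2.5 kcal/mol, so that 0.2 kcal/mol lies between the two, inside the margin; without the 0.5 kcal/mol of the rule the gap is 0.3 kcal/mol.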